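`Clc1cccc([C@@H:1]([CH3:2])[O:3][CH:7]=[O:8])c1`

A: Start with C1. It carries the chlorophenyl ring, the methyl carbon C2, one hydrogen and the oxygen O3. The chlorine stands meta to C1 on that ring. O3 is joined to the formyl carbon C7, and C7 bears the carbonyl oxygen O8. H2 is one of the hydrogens on C2.

B: And the step as drawn?

A: The step runs as `Clc1cccc([C@@H:1]([CH3:2])[O:3][CH:7]=[O:8])c1>>Clc1cccc([CH:1]=[CH2:2])c1.[O:3]=[CH:7][OH:8]`. The step drawn here, read from left to right, is an ester pyrolysis (syn elimination of an acid from a carboxylic or carbonic ester).

B: Which bonds must change?

A: H2-C2 breaks, C1-O3 breaks and H2-O8 forms. C2-C1 rises to a double bond, O3-C7 rises to a double bond and C7-O8 drops to a single bond. The reacting atoms form a ring of six atoms at the transition state.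

B: What would one have expected from these structures alone?

A: The forecaster reasoned that C1-O3 would be the weakest link. It reasoned that positive charge developing at C1 would spread into the chlorophenyl ring. The meta chlorine was expected to weaken that help only slightly. So C1-O3 should change earlier along the path than H2-O8, with the hydrogen transfer coming behind.

B: And the height of the climb?

A: The benzylic position should keep the barrier below that of simple alkyl acetates, and the formate should lower it a little further. The forecaster pictured a central transition state with the hydrogen roughly shared. It expected one stage with a single transition state and no intermediate.

B: Then let us walk the path in the calculation. What are the terms?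

A: Barriers are counted from the minimum at the reactant end of the path; unless something else is named they are given in electronic energy, in the gas phase, at B3LYP-D3(BJ)/def2-SVP. The charges are IAO charges and the bond orders are of Wiberg's kind, in the IAO basis.

B: Where do H2-O8, H2-C2 and C1-O3 stand near the start of the stretch?

A: At 4% of the stretch of the path in which the bonds change the electronic energy at B3LYP-D3(BJ)/def2-SVP in the gas phase is 16.7 kcal/mol above the minimum at the reactant end of the path, with H2-O8 at 1.95 Å (bond order 0.03), H2-C2 at 1.09 Å (0.91), C1-O3 at 1.64 Å (0.79).

B: And those three bonds at a point further along?

A: At 52% of that stretch the energy is 38.1 kcal/mol, with H2-O8 at 1.61 Å (bond order 0.13), H2-C2 at 1.13 Å (0.74), C1-O3 at 2.09 Å (0.45). At 52% of that stretch the path is not yet at its end: the energy there lies 29.4 kcal/mol above the minimum at the product end of the path. The calculation gives a reaction energy of 8.7 kcal/mol in electronic energy between the minima at the two ends of the path at B3LYP-D3(BJ)/def2-SVP in the gas phase.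

B: Where does the transition state lie?

A: The transition state lies at 65% of the stretch of the path in which the bonds change. The blind forecast that the transition state would be central holds: the three forming and breaking bonds have made 51% of their change in bond order at the transition state, on average: by that measure (under 40% early, over 60% late) it is central; where it lies on the way, in per cent of the stretch, is another measure.

B: Do the bonds change together or one after the other?

A: The blind forecast that C1-O3 would change before H2-O8 along the path has the numbers leaning in its favour: they put C1-O3 ahead, though not by enough on every measure for a firm call. C1-O3 is half changed at 53% of the stretch of the path in which the bonds change; H2-C2 is half changed at 67% of that stretch; H2-O8 is half changed at 69% of that stretch.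

B: How many stages does the path run in?

A: The blind forecast that the path would run in one stage holds: along the path the bonds change in one stage.

B: How high is the barrier?

A: The climb comes out as a 47.0 kcal/mol barrier in electronic energy above the minimum at the reactant end of the path at ωB97M-V/def2-TZVP//B3LYP-D3(BJ)/def2-SVP in the gas phase. Beside it stands a 41.3 kcal/mol barrier in electronic energy above the minimum at the reactant end of the path at B3LYP-D3(BJ)/def2-SVP in the gas phase. The blind forecast of 42.0 kcal/mol for the barrier in electronic energy above the minimum at the reactant end of the path at B3LYP-D3(BJ)/def2-SVP in the gas phase came out 0.7 kcal/mol too high, which counts as a hit.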